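Take the structures as somebody would with nothing else in hand: `C1CC1[C:5](C1CC1)=[S+:7][O-:9].FC(F)(F)[C:1]#[C:2]C(F)(F)F>>FC(F)(F)[C:1]1=[C:2](C(F)(F)F)[O:9][S:7][C:5]1(C1CC1)C1CC1`. The first thought on seeing them would be of C5 and O9 as the two ends of a dipole, and of the triple bond between C1 and C2 as the thing that dipole should add to.

As drawn, from left to right, this step is a 1,3-dipolar cycloaddition of a sulfine (a thiocarbonyl oxide) to an alkyne.

Partner A is `[O-:9][S+:7]=[C:5](C1CC1)C1CC1`, which bears C5, S7 and O9, and partner B is `FC(F)(F)[C:1]#[C:2]C(F)(F)F`, which bears C1 and C2.

Reading the drawing, C5 bears two cyclopropyl groups, and C1 and C2 each bear a trifluoromethyl group. The new bonds are C5-C1 and O9-C2. In the product, C5, S7, O9, C2 and C1 make up a ring of five atoms.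

The forecaster reasoned that the two trifluoromethyl groups should drain electrons from the triple bond and lower its empty orbital. It reasoned that the filled orbital of partner A should therefore feed that empty orbital. The forecaster assumed that this filled orbital would have its largest share on C5, so C5-C1 should be the bond in front and O9-C2 should trail. It expected the new carbon-carbon bond to be the shorter of the two at the transition state, with the new carbon-oxygen bond considerably longer.

For the barrier, the two cyclopropyl groups were expected to help the flow of electrons from partner A. The forecaster thought that C5 would also pay a price on pyramidalizing. Partner B would have to bend its substituents out of line, and that should cost energy too. The forecaster judged partner A to be a comparatively stable, weakly dipolar and sluggish partner. It weighed this against the strong activation of partner B to arrive at its figure for the barrier.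

On the look of the transition state, the forecaster reasoned that partner B would still be some way from its product shape and that the ring would be only partly assembled; it concluded that the transition state would be central.

Now to the calculated path. The saddle point has a single imaginary frequency of 345i cm-1. Along the path the bonds change in one stage.

Start with the new carbon-carbon bond. The optimised structure has C5-C1 at 2.67 Å at the transition state, against C5-C1 at 1.53 Å at the product end of the path. The blind forecast of 2.20 Å for C5-C1 at the transition state came out 0.47 Å too short.

On the oxygen side there is O9-C2 at 1.83 Å, against O9-C2 at 1.34 Å at the product end of the path. The blind forecast of 2.50 Å for O9-C2 at the transition state came out 0.67 Å too long.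

How far have the bonds come at this point? The charges are IAO charges and the bond orders are of Wiberg's kind, in the IAO basis, at B3LYP-D3(BJ)/def2-SVP. The two new bonds show a C5-C1 bond order of 0.16 at the transition state and an O9-C2 bond order of 0.45. The bonds already present in the partners show a C5-S7 bond order of 1.34, a C1-C2 bond order of 2.34 and an O9-S7 bond order of 1.06. C5-C1 has covered 17% of the way to its product bond order, and O9-C2 has covered 40% of the way to its product bond order. On average the two forming bonds stand at 28% of their change in bond order. The same structure carries a synchronicity of 0.59 at the transition state. In the motion across the saddle point, C5-C1 makes up 20% of the stretching of the two forming bonds in the imaginary mode, and O9-C2 makes up 80% of the stretching of the two forming bonds in the imaginary mode. At the transition state, C5-C1 is less advanced than O9-C2. The blind forecast that the transition state would be central does not hold: this is an early transition state.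

Next, the electrons. Between the separate partners, the gap from the HOMO of partner A to the LUMO of partner B at B3LYP-D3(BJ)/def2-SVP, 4.7 eV, is smaller than the gap from the HOMO of partner B to the LUMO of partner A at B3LYP-D3(BJ)/def2-SVP, 7.9 eV. Partner A has given up 0.26 e of charge at the transition state, and partner B has taken up 0.26 e of charge at the transition state. Atom by atom, the oxygen of partner A appears as O9 with a charge of -0.82 e at the reactant end of the path, then as O9 with a charge of -0.64 e at the transition state. The alkyne carbon that meets C5 appears as C1 with a charge of -0.07 e at the reactant end of the path, then as C1 with a charge of -0.23 e at the transition state.

That leaves the energy of the step. Unless something else is named, an energy here is an electronic energy at ωB97M-V/def2-TZVP on geometries from B3LYP-D3(BJ)/def2-SVP in the gas phase, and a barrier is counted from the separated molecules. Over the whole step the calculation arrives at a reaction energy of -54.9 kcal/mol in electronic energy between the separate, relaxed molecules of the two sides at ωB97M-V/def2-TZVP//B3LYP-D3(BJ)/def2-SVP in the gas phase. The climb to the transition state comes out as a barrier of 13.0 kcal/mol in electronic energy above the separated molecules at ωB97M-V/def2-TZVP//B3LYP-D3(BJ)/def2-SVP in the gas phase. The blind forecast of 19.0 kcal/mol for the barrier in electronic energy above the separated molecules at ωB97M-V/def2-TZVP//B3LYP-D3(BJ)/def2-SVP in the gas phase came out 6.0 kcal/mol too high.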